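Reactant end of the path, where every bond is as drawn. The step, labelled: `C[Si](C)(C)C/[CH:2]=[CH:6]/[CH2:1][N:9]=[N+:7]=[N-:4]>>C[Si](C)(C)C[C@@H:2]([CH:6]=[CH2:1])[N:4]=[N+:7]=[N-:9]`. Reading the left side: C1 is a methylene carbon, and it carries the azide through N9. The azide chain is N9, N7, N4, with N4 the free terminal atom. C1 is joined to C6, C6 is double-bonded to C2, and C2 carries a methylene group that ends in the trimethylsilyl group. Reading the right side: N4 is now bonded to C2, N9 is the free terminal atom, and the double bond joins C6 and C1, which leaves C1 as a terminal methylene. C2 has become a stereocentre, drawn with one configuration. N7 is the central nitrogen of the azide on both sides. The trimethylsilyl group stays on its methylene group, and the drawing touches nothing at the silicon. Both sides are open chains with no ring.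

As drawn, from left to right, this step is a [3,3]-sigmatropic shift of an allylic azide (Winstein rearrangement).

Two bonds change as drawn: N4-C2 forms and N9-C1 breaks. In the carbon chain, C1-C6 rises to a double bond and C6-C2 drops to a single bond. The atoms to watch are N4 and C2 on one side, N9 and C1 on the other.

For the numbers to come, energies are given in electronic energy at B3LYP-D3(BJ)/def2-SVP in the gas phase, unless something else is named, and a barrier is counted from the minimum at the reactant end of the path. Also, charges are IAO charges and bond orders are Wiberg bond orders in the IAO basis.

Now to N4-C2 and N9-C1 along the path: at 50% of the stretch of the path in which the bonds change the electronic energy at B3LYP-D3(BJ)/def2-SVP in the gas phase is 22.7 kcal/mol above the minimum at the reactant end of the path, with N4-C2 at 2.16 Å (bond order 0.31), N9-C1 at 2.16 Å (0.33).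

Where does the transition state lie? The transition state comes at 51% of the stretch of the path in which the bonds change.

How high is the climb? It comes out as a barrier in electronic energy above the minimum at the reactant end of the path at B3LYP-D3(BJ)/def2-SVP in the gas phase that comes to 22.8 kcal/mol. Beside it stands a barrier in electronic energy above the minimum at the reactant end of the path at ωB97M-V/def2-TZVP//B3LYP-D3(BJ)/def2-SVP in the gas phase that comes to 25.5 kcal/mol.

Do N4-C2 and N9-C1 change in one sweep, or one after the other? Along the path N4-C2 lags behind N9-C1.

Where on the stretch does each bond reach its midpoint? N9-C1 is half changed at 39% of the stretch of the path in which the bonds change, and N4-C2 is half changed at 64% of that stretch.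

And at the transition state itself, which of the two has moved on? At the transition state, N4-C2 is less advanced than N9-C1.

How far have N4-C2 and N9-C1 come by bond order at that point? The two forming and breaking bonds have made 51% of their change in bond order at the transition state, on average: by that measure (under 40% early, over 60% late) it is central; where it lies on the way, in per cent of the stretch, is another measure.

The path has a single stage.

Look at N4-C2 and N9-C1 once more: at 97% of the stretch of the path in which the bonds change the electronic energy at B3LYP-D3(BJ)/def2-SVP in the gas phase is 9.5 kcal/mol above the minimum at the reactant end of the path, with N4-C2 at 1.57 Å (bond order 0.83), N9-C1 at 2.71 Å (0.04).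

At 97% of that stretch the path is not yet at its end: the energy there lies 7.7 kcal/mol above the minimum at the product end of the path. The step has a reaction energy of 1.8 kcal/mol in electronic energy between the minima at the two ends of the path at B3LYP-D3(BJ)/def2-SVP in the gas phase.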